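Take the atoms that react in `COC(=O)[N:7]=[N+:8]=[N-:1].C[C:2]#[C:3]Br>>COC(=O)[n:7]1[n:8][n:1][c:3](Br)[c:2]1C`. N7 is the azide nitrogen that carries the ester group. It is bonded to the central nitrogen N8, and N8 is bonded in turn to the terminal nitrogen N1, which carries no substituent. In the other molecule, `C[C:2]#[C:3]Br`, the triple bond joins C2, which carries a methyl group, to C3, which carries a bromine atom.

Which bonds must form? The labels on the product side link N7 to C2 and N1 to C3: N7-C2 forms and N1-C3 forms. The product, `COC(=O)n1nnc(Br)c1C`, is a five-membered ring of three nitrogens and two carbons. The ester group sits on a ring nitrogen, the methyl group on the ring carbon next to that nitrogen, and the bromine atom on the other ring carbon.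

The step drawn here, read from left to right, is a 1,3-dipolar cycloaddition of an azide to an alkyne.

Where does the calculation stand? The saddle point of this step and the minima on both sides were optimised at B3LYP-D3(BJ)/def2-SVP. Every other level met here is a single point on those geometries. What does each of the other levels do to the barrier? How high is the barrier at each level? And how much energy lies between the two sides?

Unless something else is named, barriers are counted from the separated molecules and given in electronic energy, in the gas phase, at B3LYP-D3(BJ)/def2-SVP. What does the dispersion term do to the barrier? At B3LYP-D3(BJ)/def2-SVP, in electronic energy, the D3(BJ) dispersion term lowers the barrier, counted from the separated molecules, by 6.1 kcal/mol. And what does the second single point do? Going from B3LYP-D3(BJ)/def2-SVP to M06-2X/6-31G(d)//B3LYP-D3(BJ)/def2-SVP, in electronic energy in the gas phase, raises the barrier, counted from the separated molecules, by 4.6 kcal/mol.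

With the shifts settled, how high is the barrier itself, taking the levels in the same order? On the geometries optimised at B3LYP-D3(BJ)/def2-SVP, the saddle point's and those of the minima on both sides, the barrier in electronic energy above the separated molecules in the gas phase comes to 16.2 kcal/mol at B3LYP-D3(BJ)/def2-SVP, 22.3 kcal/mol at B3LYP/def2-SVP and 20.8 kcal/mol at M06-2X/6-31G(d).

What, then, lies between the two molecules on the left and the ring on the right? The calculation places the step at a reaction energy of -69.7 kcal/mol at B3LYP-D3(BJ)/def2-SVP in the gas phase, in electronic energy, between the separate, relaxed molecules of the two sides. The first single point has a reaction energy of -62.8 kcal/mol at B3LYP/def2-SVP//B3LYP-D3(BJ)/def2-SVP in the gas phase, in electronic energy, between the separate, relaxed molecules of the two sides. The second has a reaction energy of -74.7 kcal/mol at M06-2X/6-31G(d)//B3LYP-D3(BJ)/def2-SVP in the gas phase, in electronic energy, between the separate, relaxed molecules of the two sides. Outside that comparison, ωB97M-V/def2-TZVP, which benchmarks usually find more accurate, gives this step a barrier of 22.6 kcal/mol and a reaction energy of -69.6 kcal/mol on the same geometries.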